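On seeing `C=CC(N)C(C)CN`, the forecaster thought of a single fragmentation into three closed-shell molecules. What has to be known before that thought is worth anything? To begin with, which bonds change, and that can be read off the labelled reaction `C=[CH:3][CH:2](N)[CH:5](C)[CH2:4][NH2:1]>>C/[CH:5]=[CH:2]\N.[NH:1]=[CH2:4].C=[CH2:3]`. C3-H1 forms. N1-H1 breaks, C5-C4 breaks and C2-C3 breaks. In the products `[CH2:4]=[NH:1]` holds N1 and C4, `C/[CH:5]=[CH:2]\N` holds C5 and C2, and `C=[CH2:3]` holds C3 and H1. The reacting atoms H1, N1, C4, C5, C2 and C3 form a ring of six atoms at the transition state.

How high should the barrier be? The forecaster reasoned that three sigma bonds give way at once while only two new pi bonds and one weak bond from carbon to hydrogen would pay for them at the saddle point. It reasoned that the vinyl pi bond would take no part in the ring. The forecaster judged the amine hydrogen a poor one to hand to a carbon atom. It thought that the amino group on C2, the methyl group on C5 and the lone pair on N1 would help only slightly. The forecaster concluded that the barrier should stand above those of ordinary retro-ene steps.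

How long should the changing bonds be? The forecaster pictured C2-C3 as stretched but not gone. It expected C3-H1 to be partly made, with the hydrogen between nitrogen and carbon. Where should the saddle point sit? The forecaster reasoned that breaking and making would be comparably advanced, and it guessed a central transition state.

Now the calculation. What do the four lengths look like? The calculation gives 1.27 Å for C3-H1 and 1.41 Å for N1-H1 and 1.71 Å for C5-C4 and 2.43 Å for C2-C3 at the transition state. Lengths alone do not say how far a bond has changed, and a definition is needed for that: by bond order is meant the Wiberg bond order in the IAO basis, by charge the IAO charge, at B3LYP-D3(BJ)/def2-SVP on the data set's geometries. On the hydrogen transfer: C3-H1 has made 58% of its change in bond order at the transition state, and N1-H1 has made 60% of its change in bond order. On the two carbon-carbon bonds: C2-C3 has made 76% of its change in bond order, and C5-C4 has made 24% of its change in bond order. For the ring as a whole, the four forming and breaking bonds have made 54% of their change in bond order on average. The calculation also gives a synchronicity of 0.81 at the transition state.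

What must be fixed before any energy is named? The convention: the level is B3LYP-D3/TZVP in the gas phase and the energies are given in electronic energy, unless something else is named; a barrier is counted from the reactant as the data set optimised it on its own. The RGD1 data set reports no path followed from this saddle point at a DFT level; it assigned the saddle point to this reaction with a trained classifier; the energies, at B3LYP-D3/TZVP, are the set's own, and the bond orders and charges are ours, at B3LYP-D3(BJ)/def2-SVP on the set's geometries. For the forward step the calculation gives an 83.9 kcal/mol barrier in electronic energy at B3LYP-D3/TZVP in the gas phase (above the reactant as the data set optimised it on its own). How do the two sides compare? The calculation gives a reaction energy in electronic energy at B3LYP-D3/TZVP in the gas phase (between the molecules of the two sides, each as the data set optimised it on its own) that comes to 38.1 kcal/mol. For the way back it gives a reverse barrier of 45.8 kcal/mol in electronic energy at B3LYP-D3/TZVP in the gas phase (above the separate products, each as the data set optimised it on its own).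

What became of each item? On the barrier: the blind forecast of 55.0 kcal/mol for the barrier in electronic energy at B3LYP-D3/TZVP in the gas phase (above the reactant as the data set optimised it on its own) lies 28.9 kcal/mol under the calculated value. On the bond from carbon to hydrogen: the blind forecast of 1.40 Å for C3-H1 at the transition state is 0.13 Å longer than the calculated value and counts as a hit. On the bond to the vinyl carbon: the forecast of 2.20 Å for C2-C3 is 0.23 Å shorter than the calculated value. On the position of the saddle point: the blind forecast that the transition state would be central holds: the saddle point is central.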